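Which bonds change in the step `Clc1ccccc1-c1ccc[c:6]([N:1]=[N+:3]=[N-:5])[n:9]1>>Clc1ccccc1-c1ccc[c:6]2[n:1][n:3][n:5][n:9]12`, and how high is its barrier?

The azide group stands on C6, a ring carbon of the pyridine, and C6 is bonded directly to the ring nitrogen N9. On its other side N9 is bonded to the ring carbon that bears the ortho-chlorophenyl group, and the three remaining ring carbons each carry a hydrogen. Both ring positions next to N9 are thus substituted. The azide runs from N1, which is bonded to C6, through N3 to the terminal N5. It is drawn with two double bonds, a formal positive charge on N3 and a formal negative charge on N5. The chain end N5 and the ring nitrogen N9 are linked through N3, N1 and C6, so a bond between them closes a ring.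

The product has exactly that bond: N9-N5 forms, and no bond breaks as drawn. Reactant and product hold the same atoms, so the step is an isomerisation. The product carries a five-membered tetrazole ring fused to the six-membered pyridine ring, and the two rings share the bond between C6 and N9. N9 now has three neighbours: C6, the carbon bearing the aryl group, and N5. The product is drawn with no formal charges. C6-N1, drawn single in the reactant, gains double-bond character. N3-N5, drawn double in the azide, becomes a bond of the tetrazole ring. The ortho-chlorophenyl group takes no part in the change.

What remains is the height of the barrier on the path from the azide to the fused product. Energies are electronic, at B3LYP-D3(BJ)/def2-SVP; the barrier is counted from the minimum at the reactant end of the path; each number in a solvent rests on single points at the gas-phase geometries and is set against the gas phase; 0.5 kcal/mol or less counts as about the same. For this ring closure the calculation gives a barrier of 20.5 kcal/mol in the gas phase. For acetonitrile, the conductor-like model lowers the barrier by 1.3 kcal/mol; SMD lowers it by 2.1 kcal/mol. For toluene, the conductor-like model lowers the barrier by 0.7 kcal/mol; SMD lowers it by 1.3 kcal/mol. Acetonitrile leaves the barrier 0.6 kcal/mol below where toluene leaves it, both in the conductor-like model. By charge is meant the IAO charge. The labelled atoms are the ring carbon C6, the ring nitrogen N9 and the azide nitrogens N1, N3 and N5, and at them N9-N5 forms, C6-N1 gains double-bond character and N3-N5 loses bond order. Signs aside, the labelled atoms bear 0.37 e less charge at the transition state than at the reactant end of the path. In every 100 steps computed alike whose labelled atoms bear over 0.10 e less charge, signs aside, at the transition state, acetonitrile in the conductor-like model lowers the barrier in 31, raises it in 34 and leaves it about the same in 35: this step belongs to the 31 with the lower barrier; in SMD acetonitrile lowers this step's barrier.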